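Notes on what sits at the reacting atoms, as drawn. In `CO[B:2](OC)[CH2:9]/[CH:7]=[CH:4]\C`, B2 carries two methoxy groups and the methylene carbon C9. C9 is bonded to C7, C7 is double-bonded to C4, and C4 carries one hydrogen and a methyl group. That double bond is drawn with C9 and the methyl group on the same side. In `FC[CH:8]=[O:3]`, C8 is the aldehyde carbon: it carries one hydrogen and a fluoromethyl group, and it is double-bonded to O3. The whole step as drawn: `CO[B:2](OC)[CH2:9]/[CH:7]=[CH:4]\C.FC[CH:8]=[O:3]>>CO[B:2](OC)[O:3][C@@H:8](CF)[C@H:4](C)[CH:7]=[CH2:9]`. As drawn, from left to right, this step is an allylboration of an aldehyde.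

Now the bonds. Two bonds form: C4-C8 joins the methyl-bearing alkene carbon to the aldehyde carbon, and B2-O3 joins boron to the aldehyde oxygen. One bond breaks: C9-B2, the only bond from boron to carbon. Three other bonds change order: C7-C9 rises to a double bond, C4-C7 drops to a single bond, and O3-C8 drops to a single bond. Note where the new carbon-carbon bond lands: on C4, the alkene carbon remote from boron, and C9, the carbon that held boron, ends up as a terminal methylene. At the saddle point the reacting atoms B2, O3, C8, C4, C7 and C9 form a ring of six atoms, a boat. What is new in `CO[B:2](OC)[O:3][C@@H:8](CF)[C@H:4](C)[CH:7]=[CH2:9]`: boron bears three oxygens and no carbon, C8 bears O3 and C4, and C4 bears a vinyl group made of C7 and C9 beside its methyl group and hydrogen. C4 and C8 are both drawn as stereocentres.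

Barriers from the separated molecules, in electronic energy, in the gas phase, on geometries optimised at B3LYP-D3(BJ)/def2-SVP. From B3LYP/def2-SVP to B3LYP-D3(BJ)/def2-SVP this step's barrier goes from 10.8 kcal/mol to 2.3 kcal/mol: by -8.5 kcal/mol. Among the 70 steps of its class computed alike the median move is -9.2 kcal/mol; between -10.1 kcal/mol and -7.9 kcal/mol lie eight of ten: this step lies inside that span. For a next step of this class computed alike: add the class's median to the barrier at B3LYP/def2-SVP and allow for 1.3 kcal/mol: in eight of ten or more of these steps the sum lay that near the barrier at B3LYP-D3(BJ)/def2-SVP. For this step the sum is 1.6 kcal/mol and the barrier at B3LYP-D3(BJ)/def2-SVP 2.3 kcal/mol: 0.7 kcal/mol apart, within the allowance; with nothing added the two barriers lie 8.5 kcal/mol apart; this step is one of the 70 steps counted.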